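Read off the drawing `C[C:5]#[N+:4][CH2-:2].C[C:8]#[C:9]c1cccc([N+](=O)[O-])c1>>C[C:5]1=[N:4][CH2:2][C:8](C)=[C:9]1c1cccc([N+](=O)[O-])c1`, the reacting atoms carry these groups: a methyl group on C5, a methyl group on C8, a nitrophenyl ring on C9, and two hydrogens on C2.

As drawn, from left to right, this step is a 1,3-dipolar cycloaddition of a nitrile ylide to an alkyne.

The left side holds two molecules. In `C[C:5]#[N+:4][CH2-:2]` a chain of atoms runs from the methyl group through C5 and N4 to C2. C5 is triple-bonded to N4, N4 bears a formal positive charge, and C2 bears a formal negative charge. N4 stands between the two carbons that take up new bonds. In `C[C:8]#[C:9]c1cccc([N+](=O)[O-])c1` C8 and C9 are the two carbons of a triple bond, and the nitro group stands meta to the ring carbon bonded to C9.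

The right side holds one molecule, `C[C:5]1=[N:4][CH2:2][C:8](C)=[C:9]1c1cccc([N+](=O)[O-])c1`, whose new ring has five members. Two bonds form: C5-C9 joins the methyl-bearing carbon of the ylide to the nitrophenyl-bearing carbon of the alkyne, and C2-C8 joins the methylene carbon to the methyl-bearing carbon of the alkyne. No bond is drawn as broken. C8 and C9, triple-bonded on the left, are double-bonded on the right. C5 and N4 likewise pass from a triple bond in the drawing to a double bond. C9 now stands between the two methyl-bearing carbons, and C5, C8 and C9 each have three neighbouring atoms and no hydrogen. N4 carries no formal charge on the right, and C2 is a neutral methylene carbon between N4 and C8.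

The comparison is of electronic energies in the gas phase; the geometries come from B3LYP-D3(BJ)/def2-SVP and stay the same at both levels; a reaction energy is the difference between the separate, relaxed molecules of the two sides. At B3LYP/def2-SVP this step's reaction energy is -80.8 kcal/mol; at B3LYP-D3(BJ)/def2-SVP it is -90.3 kcal/mol; the shift is -9.5 kcal/mol. Among the 296 steps counted for this class, the median shift is -7.3 kcal/mol and eight of ten fall between -9.4 kcal/mol and -5.8 kcal/mol; this step is among those counted and lies under that span. With a further step of this class in hand, take 7.3 kcal/mol off its reaction energy at B3LYP/def2-SVP to estimate the one at B3LYP-D3(BJ)/def2-SVP; the margin is 2.1 kcal/mol (how far the span above reaches from its median); it is the shift's spread that the margin measures: how near either level comes to the true value is another matter. This step by the rule: -80.8 kcal/mol less 7.3 kcal/mol comes to -88.1 kcal/mol, where B3LYP-D3(BJ)/def2-SVP gives -90.3 kcal/mol, 2.2 kcal/mol away, outside the margin.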